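`CN(C)[CH2:2][CH2:9][Se@@:8](C)=[O:5]`

In the reactant, a dimethylamino group sits on C2, which also carries the hydrogen H2; the neighbouring methylene carbon C9 is bonded to Se8, which bears a methyl group and the doubly bonded oxygen O5. Drawn in full, the reaction is `CN(C)[CH2:2][CH2:9][Se@@:8](C)=[O:5]>>CN(C)[CH:2]=[CH2:9].C[Se:8][OH:5]`. The step drawn here, read from left to right, is a selenoxide syn elimination. The reactant `CN(C)[CH2:2][CH2:9][Se@@:8](C)=[O:5]` stands alone on the left, and two molecules stand on the right. The first, `[CH2:9]=[CH:2]N(C)C`, is an enamine, with its dimethylamino group on a vinyl carbon. The second, `C[Se:8][OH:5]`, is a selenenic acid, in which O5 bears the former H2. The atoms H2, C2, C9, Se8 and O5 form an unbranched path in the reactant, and the new H2-O5 bond joins its two ends. The H2-C2 bond breaks, and the C9-Se8 bond breaks as well. C2-C9 rises to a double bond. The selenium-oxygen bond, drawn double in the reactant, is drawn single in the acid. Se8 is drawn as a stereocentre in the reactant, and the product side carries none. A reaction energy here is the product side's energy less the reactant side's, taken between the separate, relaxed molecules of the two sides; energies, geometries and harmonic frequencies alike come from B3LYP-D3(BJ)/def2-SVP, gas phase; in this class one molecule becomes two; 298.15 K, every species an ideal gas at 1 atm. The electronic reaction energy of this step, -3.3 kcal/mol, becomes -18.0 kcal/mol in free energy: the correction amounts to -14.7 kcal/mol. One molecule ends as two, so vibration has turned into free motion: the entropy term alone comes to -13.2 kcal/mol; the remaining -1.5 kcal/mol of the correction comes from zero-point energy and thermal enthalpy. Over 8,144 computed steps of every class in which one molecule becomes two (up to 24 non-hydrogen atoms), the median of the corrections is -15.1 kcal/mol and four in five fall between -17.1 kcal/mol and -13.3 kcal/mol; where no class is known, take 15.1 kcal/mol off the electronic reaction energy and keep a margin of 2.0 kcal/mol. That margin comes from the steps counted, most of which lose a small molecule, and does not hold for every class: many steps that split a molecule take off about 18 kcal/mol. Narrowed to this class (106 counted steps) the median correction is -15.1 kcal/mol and four in five fall between -16.4 kcal/mol and -14.1 kcal/mol; this step lies inside that range. With the class known, take 15.1 kcal/mol off a further step's electronic reaction energy to get the one in free energy, with a margin of 1.3 kcal/mol (how far that range reaches from its median); what the margin covers is the correction's spread, not the error of a reaction energy. On this step, by the count of molecules alone, -3.3 kcal/mol less 15.1 kcal/mol gives -18.4 kcal/mol, 0.4 kcal/mol from the computed -18.0 kcal/mol: inside the count's margin of 2.0 kcal/mol. By the class's rule the estimate is -3.3 kcal/mol less 15.1 kcal/mol, or -18.4 kcal/mol: a gap of 0.4 kcal/mol to the computed -18.0 kcal/mol, inside that rule's margin of 1.3 kcal/mol; of the two rules neither lands nearer.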